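I start from the drawing: `C[SiH:2](C)[C@H:9]1[CH:4]=[CH:7][CH:1]=[C:3]1c1ccc(Cl)cc1>>C[SiH:2](C)[C@@H:4]1[CH:9]=[C:3](c2ccc(Cl)cc2)[CH:1]=[CH:7]1`. The forecaster thought first of a silicon atom on the move.

Now I read the atoms myself. The ring has five carbons. Si2 carries two methyl groups and a hydrogen, and it is bonded to C9. C9 is the one saturated ring carbon. C3 is a neighbour of C9 and bears the aryl group with its chlorine. C4 is the other neighbour of C9. The reactant has its double bonds at C4-C7 and C1-C3. The product has silicon on C4 and its double bonds at C9-C3 and C7-C1. So Si2-C4 forms and Si2-C9 breaks. C9-C3 rises to a double bond, and so does C7-C1. C4-C7 drops to a single bond, and so does C1-C3.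

The step drawn here, read from left to right, is a [1,5]-sigmatropic shift of a silyl group around a cyclopentadiene ring.

Back to the forecaster. It pictured silicon sitting over the C9-C4 edge at the transition state. It reasoned that the long, polarisable bonds of silicon and its low-lying empty orbitals would let it bridge two carbons at once. That bridging should keep the barrier low. The forecaster thought that the aryl group beside C9 would give the reactant a slight push. That push should keep the barrier on the low side. The forecaster judged that the overall change in energy should be small, since the aryl group would stay on a doubly bonded carbon in conjugation with the diene. It concluded that a nearly thermoneutral step with a symmetric bridge should have a central transition state. It expected Si2-C9 and Si2-C4 to be stretched to similar lengths, each beyond a normal silicon-carbon single bond.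

I note all of that and leave it. Now the calculation, one question at a time.

I take the bond that breaks. The computed path has Si2-C9 at 1.94 Å at the reactant end of the path and Si2-C9 at 2.19 Å at the transition state. The forecast of 2.24 Å for Si2-C9 came out 0.05 Å too long, which counts as a hit.

On to the bond that forms. The optimised structures give Si2-C4 at 1.93 Å at the product end of the path and Si2-C4 at 2.18 Å at the transition state. The forecast of 2.28 Å for Si2-C4 came out 0.10 Å too long, which counts as a hit. Si2-C4 at the transition state, 2.18 Å, and Si2-C9, 2.19 Å, are about the same.

Lengths are done. I want bond orders and charges now. Charges are IAO charges and bond orders are Wiberg bond orders in the IAO basis, at B3LYP-D3(BJ)/def2-SVP.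

How far has each bond come? At the saddle point I find Si2-C9 with a bond order of 0.39 at the transition state beside Si2-C4 with a bond order of 0.40. Si2-C9 has made 52% of its change in bond order, and Si2-C4 has made 50% of its change in bond order. On average the two forming and breaking bonds stand at 51% of their change in bond order. The blind forecast that the transition state would be central holds: the saddle point is central. Si2-C9 and Si2-C4 are about equally far along at the transition state. I also note a synchronicity of 0.98 at the transition state. The path runs in one stage.

What about the ring bonds I read off the drawing? The saddle point carries C9-C3 with a bond order of 1.30 at the transition state and C7-C1 with a bond order of 1.47. Beside them stand C4-C7 with a bond order of 1.32 and C1-C3 with a bond order of 1.37.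

Now the charges on the three atoms at the centre of the shift. Silicon comes with Si2 with a charge of 0.97 e at the reactant end of the path, then Si2 with a charge of 1.00 e at the transition state. For the carbon it leaves, I have C9 with a charge of -0.36 e at the reactant end of the path, then C9 with a charge of -0.24 e at the transition state. For the carbon it reaches, I have C4 with a charge of -0.16 e at the reactant end of the path, then C4 with a charge of -0.24 e at the transition state.

The energy question remains: how high is the climb? Energies are given in free energy (low modes after Grimme, 1 M) at M06-2X/def2-TZVP//B3LYP-D3(BJ)/def2-SVP in the gas phase, unless something else is named, and a barrier is counted from the reactant at its lowest located minimum.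

For the two sides of the step I get a 0.8 kcal/mol reaction energy in free energy (low modes after Grimme, 1 M) between the separate, relaxed molecules of the two sides at M06-2X/def2-TZVP//B3LYP-D3(BJ)/def2-SVP in the gas phase.

For the climb itself the calculation gives a 13.3 kcal/mol barrier in free energy (low modes after Grimme, 1 M) above the reactant at its lowest located minimum at M06-2X/def2-TZVP//B3LYP-D3(BJ)/def2-SVP in the gas phase. The blind forecast of 14.5 kcal/mol for the barrier in free energy (low modes after Grimme, 1 M) above the reactant at its lowest located minimum at M06-2X/def2-TZVP//B3LYP-D3(BJ)/def2-SVP in the gas phase came out 1.2 kcal/mol too high, which counts as a hit.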